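Which atoms join when these two molecules combine, and what stands on each of them? In `C=C[C:3]#[N+:7][O-:1]`, C3 carries a vinyl group and is triply bonded to N7, which bears O1; in `C/[CH:6]=[N:4]/C`, C6 carries a methyl group and one hydrogen, N4 carries a methyl group, and C6 and N4 share a double bond. The product, `C=C[C:3]1=[N:7][O:1][C@H:6](C)[N:4]1C`, is a five-membered ring of C3, N7, O1, C6 and N4. The step drawn here, read from left to right, is a 1,3-dipolar cycloaddition of a nitrile oxide to an imine. Two bonds form: C3-N4 joins the nitrile carbon to the imine nitrogen, and O1-C6 joins the oxygen to the imine carbon. C3-N7 drops to a double bond, and N4-C6 drops to a single bond. The formal positive charge on N7 and the formal negative charge on O1 are gone from the product. N4 ends with three carbon neighbours. C6 ends as a stereocentre, and the product is drawn as one enantiomer. Both levels are run on one set of geometries, from B3LYP-D3(BJ)/def2-SVP; by reaction energy is meant the difference between the separate, relaxed molecules of the two sides; all energies are electronic energies in the gas phase. The reaction energy of this step is -38.7 kcal/mol at B3LYP-D3(BJ)/def2-SVP, -44.3 kcal/mol at ωB97M-V/def2-TZVP, a shift of -5.6 kcal/mol. Within the class, over 74 counted steps, the same change of level shifts the reaction energy by -4.7 kcal/mol in the median, by -6.1 kcal/mol to -3.9 kcal/mol in eight of ten; among those counted, this step lies inside that span. On a further step of the class, the class's rule gives its reaction energy at ωB97M-V/def2-TZVP as the one at B3LYP-D3(BJ)/def2-SVP less 4.7 kcal/mol, allowing 1.4 kcal/mol, that span's farthest reach from its median; the margin tells how well the one level can stand in for the other in this class, not how accurate either is. Applied to this step, the rule turns -38.7 kcal/mol into -43.4 kcal/mol (less 4.7 kcal/mol), against -44.3 kcal/mol at ωB97M-V/def2-TZVP; 0.9 kcal/mol apart, inside the margin.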